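Both paths start from the same two molecules and build the same kind of ring. The ketene `O=[N+]([O-])c1cccc([C:3]([CH:5]=[C:4]=[O:1])=[O:10])c1` has an open chain of four heavy atoms: the acyl oxygen O10 is double-bonded to C3, C3 is joined to C5, and C5 is double-bonded to the ketene carbon C4, which carries O1. C3 also holds the aryl ring with its nitro group, and that ring stays on C3 throughout. The chain has two ends, O10 and C4. Propyne `C[C:2]#[CH:6]` also offers two ends, those of its triple bond: C2, which carries the methyl group, and C6, which carries a hydrogen. On either path two new bonds form, one at O10 and one at C4. In the same step C3-C5 rises to a double bond, O10-C3 and C5-C4 each drop to a single bond, and the triple bond C2-C6 becomes a double bond. O1 remains on C4 as the oxygen of a ring carbonyl group.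

The fork lies in which end of the alkyne meets which end of the ketene. On the path named substituted carbon at ketene carbon, C4-C2 and O10-C6 form: C2 and its methyl group become bonded to C4, C6 becomes bonded to O10, and the product is `C[c:2]1[cH:6][o:10][c:3](-c2cccc([N+](=O)[O-])c2)[cH:5][c:4]1=[O:1]`. On the path named substituted carbon at acyl oxygen, O10-C2 and C4-C6 form: C2 and its methyl group become bonded to O10, C6 becomes bonded to C4, and the product is `Cc1cc(=O)cc(-c2cccc([N+](=O)[O-])c2)o1`. Each of these two isomeric products holds a six-membered ring with one oxygen atom in it.

Throughout the account of the new bonds below, the bond orders are of Wiberg's kind, in the IAO basis, at B3LYP-D3(BJ)/def2-SVP. How far has each new bond come at each transition state? How high is each barrier, and what sets the two transition states apart?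

Take the path that joins C2 to C4. Here C4-C2 has made 33% of its change in bond order at the transition state of the substituted carbon at ketene carbon path, and O10-C6 has made 17% of its change in bond order. For this pair of bonds, on average the two forming bonds stand at 25% of their change in bond order. Turning to the path that joins C2 to O10, O10-C2 has made 10% of its change in bond order at the transition state of the substituted carbon at acyl oxygen path, and C4-C6 has made 38% of its change in bond order. For its pair, on average the two forming bonds stand at 24% of their change in bond order.

The heights of the two saddle points come next, and for them energies are given in electronic energy at ωB97M-V/def2-TZVP//B3LYP-D3(BJ)/def2-SVP in the gas phase, unless something else is named, and a barrier is counted from the separated molecules. Set side by side, going from the substituted carbon at ketene carbon path to the substituted carbon at acyl oxygen path lowers the barrier in electronic energy above the separated molecules at ωB97M-V/def2-TZVP//B3LYP-D3(BJ)/def2-SVP in the gas phase by 5.0 kcal/mol, from 24.4 kcal/mol to 19.4 kcal/mol. On this comparison, the substituted carbon at acyl oxygen path is favoured over the substituted carbon at ketene carbon path, of the paths computed.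

What sets the two transition states apart? One question concerns how far each pair of new bonds has come overall. The mean share of their change in bond order that the two forming bonds have made at the transition state of the substituted carbon at ketene carbon path, 25%, and that at the transition state of the substituted carbon at acyl oxygen path, 24%, are about the same. A second question concerns how evenly the two bonds of a pair form. The synchronicity at the transition state of the substituted carbon at acyl oxygen path, 0.42, is smaller than that at the transition state of the substituted carbon at ketene carbon path, 0.69. Which bond of each pair has come further? At the transition state of the substituted carbon at ketene carbon path, C4-C2 is further along than O10-C6, and at the transition state of the substituted carbon at acyl oxygen path, O10-C2 is less advanced than C4-C6. Where does each saddle point stand between the starting molecules and the ring? The transition state is early in both paths.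

How do the two isomeric rings compare in energy with the starting molecules? The reaction energy in electronic energy between the separate, relaxed molecules of the two sides at ωB97M-V/def2-TZVP//B3LYP-D3(BJ)/def2-SVP in the gas phase on the substituted carbon at acyl oxygen path, -57.1 kcal/mol, is lower than that on the substituted carbon at ketene carbon path, -55.1 kcal/mol. One further comparison concerns the barriers themselves: the barrier in electronic energy above the separated molecules at B3LYP-D3(BJ)/def2-SVP in the gas phase on the substituted carbon at ketene carbon path, 16.2 kcal/mol, is higher than that on the substituted carbon at acyl oxygen path, 11.8 kcal/mol.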